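`CO[C:8]1=[C:2](OC)[C@H:5](OC(C)(C)C)[C:6]1=O`

The starting material is a four-membered carbon ring, with C6, C5, C2 and C8 in sequence and C8 joined back to C6. C6 carries the ring carbonyl oxygen. C5, its neighbour, is the one ring carbon with a hydrogen, and it also carries a tert-butoxy group. C2 and C8 share the ring double bond, and each of them carries a methoxy group. The Z-alkene path is `CO[C:8]1=[C:2](OC)[C@H:5](OC(C)(C)C)[C:6]1=O>>CO[C:8](/[C:2](OC)=[CH:5]/OC(C)(C)C)=[C:6]=O`, and the E-alkene path is `CO[C:8]1=[C:2](OC)[C@@H:5](OC(C)(C)C)[C:6]1=O>>CO[C:8](/[C:2](OC)=[CH:5]\OC(C)(C)C)=[C:6]=O`. The reactants drawn here are mirror images, but either enantiomer can take either of these paths. In each of them the ring bond C6-C5 breaks. C2-C5 rises to a double bond, C8-C2 drops to a single bond, and C6-C8 rises to a double bond, with C6 ending as the middle carbon of a ketene. The methoxy groups stay on C8 and C2, and the tert-butoxy group stays on C5. What separates the paths is the arrangement about the C2-C5 double bond. In the Z-alkene product the tert-butoxy group on C5 stands on the same side as the methoxy group on C2, across from C8. In the E-alkene product it stands on the same side as C8, across from that methoxy group. The two paths go by the names of these alkenes, with one list of bonds for both.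

From these structures the forecaster pictured one thermal conrotatory ring opening, in which the choice would lie in the turn of the tert-butoxy group at C5. Turning toward the forming ketene should give the E-alkene, and turning away from it should give the Z-alkene. The forecaster reasoned that the inward turn would press the oxygen lone pair against the filled breaking bond and the ketene pi system, and that this contact would be repulsive. The outward turn should let the same lone pair mix with the empty antibonding combination of the breaking bond, and that mixing should be stabilizing. The forecaster judged that the methoxy groups on C8 and C2 would act as spectators in both transition states. The forecaster expected that the Z-alkene path would have the lower barrier, and it expected a definite gap between the two paths.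

Energies now enter the argument, and barriers are counted from the reactant at its lowest located minimum; unless something else is named they are given in electronic energy, in the gas phase, at ωB97M-V/def2-TZVP//B3LYP-D3(BJ)/def2-SVP. The blind forecast that the Z-alkene path would have the lower barrier holds: the barrier in electronic energy above the reactant at its lowest located minimum at ωB97M-V/def2-TZVP//B3LYP-D3(BJ)/def2-SVP in the gas phase on the Z-alkene path, 29.2 kcal/mol, is lower than that on the E-alkene path, 38.6 kcal/mol. On the width of the separation, the blind forecast of 6.0 kcal/mol for the gap by which the Z-alkene path would lie below the other, both barriers taken in electronic energy above the reactant at its lowest located minimum at ωB97M-V/def2-TZVP//B3LYP-D3(BJ)/def2-SVP in the gas phase, came out 3.4 kcal/mol too small. Across these two barriers, the Z-alkene path is favoured over the E-alkene path, of the paths computed. Put as one figure, the barrier in electronic energy above the reactant at its lowest located minimum at ωB97M-V/def2-TZVP//B3LYP-D3(BJ)/def2-SVP in the gas phase of the Z-alkene path lies 9.4 kcal/mol below that of the E-alkene path.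

Beyond each transition state lies the open-chain ketene. In the calculation, the reaction energy in electronic energy between the separate, relaxed molecules of the two sides at ωB97M-V/def2-TZVP//B3LYP-D3(BJ)/def2-SVP in the gas phase on the Z-alkene path, 18.1 kcal/mol, is higher than that on the E-alkene path, 15.8 kcal/mol.

The transition states themselves remain to be compared. By bond order is meant the Wiberg bond order in the IAO basis, by charge the IAO charge, at B3LYP-D3(BJ)/def2-SVP. On their position along the path, the transition state is late in both paths. Two measures at the saddle point concern the breaking bond and the carbon C5: the two paths are about the same in the share of its change in bond order that C6-C5 has made and the charge on C5, all at the transition state. The contrast lies at the other end of that bond, on the carbonyl carbon: the charge on C6 at the Z-alkene transition state, 0.30 e, is more negative than that at the E-alkene transition state, 0.34 e. The geometry calculations supply a second pair of barriers for comparison: the barrier in electronic energy above the reactant at its lowest located minimum at B3LYP-D3(BJ)/def2-SVP in the gas phase on the Z-alkene path, 24.7 kcal/mol, is lower than that on the E-alkene path, 33.8 kcal/mol.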